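`C[C:4]1(C)[N:6]=[N:8][C:9](c2ccoc2)(c2ccoc2)[S:7]1`

Take C4-N6 and N8-C9, the two bonds that have to break, and read them off the reaction as drawn: `C[C:4]1(C)[N:6]=[N:8][C:9](c2ccoc2)(c2ccoc2)[S:7]1>>C[C:4](C)=[S+:7][C-:9](c1ccoc1)c1ccoc1.[N:6]#[N:8]`. The step drawn here, read from left to right, is a loss of dinitrogen from a 2,5-dihydro-1,3,4-thiadiazole to a reactive thiocarbonyl ylide, which goes on to a thiirane in the Barton-Kellogg olefination.

What are you looking at on the left? The reactant `C[C:4]1(C)[N:6]=[N:8][C:9](c2ccoc2)(c2ccoc2)[S:7]1` holds a ring of five atoms: C4, N6, N8, C9 and S7, in that order. What sits on C4? Two methyl groups, and its other two neighbours are N6 and S7. What sits on C9? Two furan rings, each joined through a ring carbon with no bond to the furan oxygen, and its other two neighbours are N8 and S7. You will find no hydrogen on C4 or on C9, and no formal charge anywhere in this molecule.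

Now the right-hand side. How many molecules do you count? Two. One is dinitrogen, `[N:6]#[N:8]`, made of N6 and N8. N6-N8 is drawn as a double bond in the ring and as a triple bond in this product. The other is `C[C:4](C)=[S+:7][C-:9](c1ccoc1)c1ccoc1`, an open chain through C4, S7 and C9. C4-S7 rises to a double bond. Where are the formal charges? The plus stands on S7 and the minus on C9, two neighbouring atoms. C4 now has three neighbours, the two methyl carbons and S7. C9 also has three, S7 and the two furan carbons. Does the drawing show a bond between two atoms that were apart in the reactant? It does not.

Every barrier is taken from the reactant at its lowest located minimum; the level is B3LYP-D3(BJ)/def2-SVP throughout, and the kind of energy is electronic; a solvent model enters by single points alone, on the geometries optimised in the gas phase. From a conductor-like polarizable continuum model of acetonitrile to the SMD (solvation model based on density) continuum model of acetonitrile this step's barrier goes from 21.8 kcal/mol to 22.1 kcal/mol, and the shift is +0.3 kcal/mol. With 33 steps of this class counted, the median shift of the barrier is +0.9 kcal/mol; eight of ten lie between +0.4 kcal/mol and +1.2 kcal/mol; this step, itself counted, lies below that span. Where a further step of this class comes in, the barrier in the conductor-like model of acetonitrile plus 0.9 kcal/mol serves as the estimate of the one in the SMD model of acetonitrile; the margin on that is 0.5 kcal/mol, the farthest that the span runs from its median; the margin is as wide as the shift scatters in the class and says nothing of a model's accuracy; at 0.5 kcal/mol the margin is over half of the median's 0.9 kcal/mol: the rule says which way the barrier shifts rather than how far. With this step's own numbers the rule reads 21.8 kcal/mol plus 0.9 kcal/mol, or 22.7 kcal/mol, and the calculation in the SMD model of acetonitrile has 22.1 kcal/mol; the two lie 0.6 kcal/mol apart, outside the margin; the barrier in the conductor-like model of acetonitrile, left as it is, lies 0.3 kcal/mol from the value computed in the SMD model of acetonitrile: nearer than the rule's estimate.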